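What happens, bond by bond, when this azide meets this alkene, and how high is the climb on the way?

Start with the bonds that have to be made and broken, and read them off the reaction as drawn: `Clc1ccccc1[N:4]=[N+:8]=[N-:5].C[C:9](C=O)=[CH2:1]>>C[C@:9]1(C=O)[N:5]=[N:8][N:4](c2ccccc2Cl)[CH2:1]1`. Two bonds form, N4-C1 and N5-C9. No bond is drawn as breaking outright. C1-C9 drops to a single bond, and N4-N8 drops to a single bond.

You can check where each label sits on the drawing. N4 is the azide nitrogen that carries the benzene ring, and the chlorine stands on the ring carbon next to the point of attachment. N8 is the middle nitrogen, with its formal plus charge, and N5 is the terminal nitrogen, with its formal minus charge. On the alkene, C1 is the methylene end, and C9 carries a methyl group and the carbonyl group.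

Now put the new bonds in. C1 ends up joined to N4, and C9 ends up joined to N5, so a ring closes. The product as drawn holds a five-membered ring. Around it run C9, N5, N8, N4 and C1, and N5-N8 is drawn there as a double bond. C9 carries four different groups in the product, and the drawing gives it one fixed configuration.

As drawn, from left to right, this step is a 1,3-dipolar cycloaddition of an azide to an alkene.

Next, the terms we shall use along the path. Charges are IAO charges and bond orders are Wiberg bond orders in the IAO basis. Here the level is B3LYP-D3(BJ)/def2-SVP in the gas phase, energies are told in electronic energy and a barrier is measured from the complex of the two partners, save where something else is named.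

The two new bonds are the ones to follow. Keep your eye on the atom pairs N4, C1 and N5, C9: once 25% of the stretch of the path in which the bonds change lies behind, the electronic energy at B3LYP-D3(BJ)/def2-SVP in the gas phase has come to 13.8 kcal/mol above the complex of the two partners; N4-C1 measures 2.23 Å (bond order 0.19), N5-C9 measures 2.44 Å (0.13).

Where does the transition state lie? The transition state lies at 44% of the stretch of the path in which the bonds change.

How high does it stand? The calculation gives a 16.7 kcal/mol barrier at B3LYP-D3(BJ)/def2-SVP in the gas phase, in electronic energy, above the complex of the two partners. Next to it stands a 19.7 kcal/mol barrier at ωB97M-V/def2-TZVP//B3LYP-D3(BJ)/def2-SVP in the gas phase, in electronic energy, above the complex of the two partners.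

Is this transition state early or late? Early or late is judged here by the bond orders: on average the two forming bonds have come 36% of their way at the transition state (early under 40%, late over 60%), which makes it early; the place on the way, in per cent of the stretch, is a second measure.

Along the path the bonds change in one stage.

Look again at the same two pairs, N4 with C1 and N5 with C9: once 50% of the stretch of the path in which the bonds change lies behind, the electronic energy at B3LYP-D3(BJ)/def2-SVP in the gas phase has come to 16.2 kcal/mol above the complex of the two partners; N4-C1 measures 1.96 Å (bond order 0.48), N5-C9 measures 2.17 Å (0.37).

From the point at 50% of that stretch the energy has 33.1 kcal/mol yet to fall to the minimum at the product end of the path. The step as drawn carries a -16.9 kcal/mol reaction energy at B3LYP-D3(BJ)/def2-SVP in the gas phase, in electronic energy, between the minima at the two ends of the path. B3LYP-D3(BJ)/def2-SVP puts this step's reaction energy too high: on the same geometries ωB97M-V/def2-TZVP gives -24.6 kcal/mol.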